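Question: how far does the computed barrier of this step differ from one level of theory to the next?

In `C[Si](C)(C)[N:3]=[N+:5]=[N-:8].N#C[C:6](C#N)=[CH2:7]>>C[Si](C)(C)[N:3]1[N:5]=[N:8][C:6](C#N)(C#N)[CH2:7]1`, the azide chain runs N3, N5, N8; the inner end N3 carries the trimethylsilyl group, and N8 is the terminal nitrogen. On the alkene, C6 carries two cyano groups and C7 is an unsubstituted methylene end. N3-C7 forms and N8-C6 forms. N3-N5 drops to a single bond and C7-C6 drops to a single bond. In the product, N3, N5, N8, C6 and C7 stand in one ring, with the trimethylsilyl group still on N3 and both cyano groups still on C6. At the saddle point the reacting atoms form a ring of five atoms. As drawn, from left to right, this step is a 1,3-dipolar cycloaddition of an azide to an alkene.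

The saddle point and the minima on both sides were optimised at B3LYP-D3(BJ)/def2-SVP, and each other level is a single point on those geometries. What does each of those levels do to the barrier, and how high is the barrier at each? Here the level is B3LYP-D3(BJ)/def2-SVP in the gas phase, energies are told in electronic energy and a barrier is measured from the separated molecules, save where something else is named.

Begin with the two levels that keep the basis set of the geometry. Going from B3LYP-D3(BJ)/def2-SVP to B3LYP/def2-SVP//B3LYP-D3(BJ)/def2-SVP, in electronic energy in the gas phase, raises the barrier, counted from the separated molecules, by 6.8 kcal/mol. Then, going from B3LYP-D3(BJ)/def2-SVP to ωB97X-D/def2-SVP//B3LYP-D3(BJ)/def2-SVP, in electronic energy in the gas phase, raises the barrier, counted from the separated molecules, by 2.1 kcal/mol. The three remaining levels each use another basis set. Going from B3LYP-D3(BJ)/def2-SVP to PBE0-D3(BJ)/def2-TZVP//B3LYP-D3(BJ)/def2-SVP, in electronic energy in the gas phase, raises the barrier, counted from the separated molecules, by 2.0 kcal/mol. Next, going from B3LYP-D3(BJ)/def2-SVP to M06-2X/6-31G(d)//B3LYP-D3(BJ)/def2-SVP, in electronic energy in the gas phase, raises the barrier, counted from the separated molecules, by 2.1 kcal/mol. Finally, going from B3LYP-D3(BJ)/def2-SVP to ωB97X-D/6-311+G(d,p)//B3LYP-D3(BJ)/def2-SVP, in electronic energy in the gas phase, raises the barrier, counted from the separated molecules, by 3.4 kcal/mol.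

Now the barriers themselves, in the same order. The optimised structures start the series with a 10.3 kcal/mol barrier in electronic energy above the separated molecules at B3LYP-D3(BJ)/def2-SVP in the gas phase. The first single point gives a 17.1 kcal/mol barrier in electronic energy above the separated molecules at B3LYP/def2-SVP//B3LYP-D3(BJ)/def2-SVP in the gas phase. Beside it stands a 12.4 kcal/mol barrier in electronic energy above the separated molecules at ωB97X-D/def2-SVP//B3LYP-D3(BJ)/def2-SVP in the gas phase. The series continues with a 12.3 kcal/mol barrier in electronic energy above the separated molecules at PBE0-D3(BJ)/def2-TZVP//B3LYP-D3(BJ)/def2-SVP in the gas phase. Then comes a 12.4 kcal/mol barrier in electronic energy above the separated molecules at M06-2X/6-31G(d)//B3LYP-D3(BJ)/def2-SVP in the gas phase. It closes with a 13.7 kcal/mol barrier in electronic energy above the separated molecules at ωB97X-D/6-311+G(d,p)//B3LYP-D3(BJ)/def2-SVP in the gas phase.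

What separates the two ends of the step at each level? The optimised minima give a -12.3 kcal/mol reaction energy in electronic energy between the separate, relaxed molecules of the two sides at B3LYP-D3(BJ)/def2-SVP in the gas phase. The first single point gives a -5.3 kcal/mol reaction energy in electronic energy between the separate, relaxed molecules of the two sides at B3LYP/def2-SVP//B3LYP-D3(BJ)/def2-SVP in the gas phase. Beside it stands a -18.8 kcal/mol reaction energy in electronic energy between the separate, relaxed molecules of the two sides at ωB97X-D/def2-SVP//B3LYP-D3(BJ)/def2-SVP in the gas phase. The series continues with a -15.3 kcal/mol reaction energy in electronic energy between the separate, relaxed molecules of the two sides at PBE0-D3(BJ)/def2-TZVP//B3LYP-D3(BJ)/def2-SVP in the gas phase. Then comes a -19.6 kcal/mol reaction energy in electronic energy between the separate, relaxed molecules of the two sides at M06-2X/6-31G(d)//B3LYP-D3(BJ)/def2-SVP in the gas phase. It closes with a -16.7 kcal/mol reaction energy in electronic energy between the separate, relaxed molecules of the two sides at ωB97X-D/6-311+G(d,p)//B3LYP-D3(BJ)/def2-SVP in the gas phase.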